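`CN1[CH2:5][C:1](c2ccc([N+](=O)[O-])cc2)=[C:6](C)[CH2:7]1>>Cn1[cH:5][c:1](-c2ccc([N+](=O)[O-])cc2)[c:6](C)[cH:7]1.[H][H]`

`CN1[CH2:5][C:1](Br)=[C:6](C)[CH2:7]1>>Cn1[cH:5][c:1](Br)[c:6](C)[cH:7]1.[H][H]`

One class holds both reactions shown: taken from left to right as drawn, either one is a loss of dihydrogen from a five-membered ring (a 1,4-elimination across the ring).

Same in the 4-nitrophenyl member and the bromo member: a five-membered ring of nitrogen, C5, C1, C6 and C7, a methyl group on the nitrogen, and a methyl group on C6. Left-hand side, each time: one molecule, with a double bond between C1 and C6 and with C5 and C7 as the two methylene carbons flanking the nitrogen. H5 sits on C5, H7 on C7. Right-hand side, each time: two molecules, a pyrrole ring and dihydrogen.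

The bond changes are shared by both members. H5-H7 forms. H5-C5 breaks and C7-H7 breaks, leaving one hydrogen each on C5 and C7. C5-C1 rises to a double bond, C6-C7 rises to a double bond, and C1-C6 drops to a single bond.

The one changed group stands on C1 on both sides: a 4-nitrophenyl group in the 4-nitrophenyl member, a bromine atom in the bromo member. That puts it directly on an atom whose ring bonds change, next to C5 and two bonds from C7, with C6 in between. In the 4-nitrophenyl member, a carbon of the benzene ring makes the link to C1, and the nitro group stands on the ring carbon opposite that link, further off.

The four numbers rest on the structures optimised in the gas phase; either member's reaction energy is a difference between the separate, relaxed molecules of the two sides: right-hand side less left-hand side; what is compared throughout is the electronic reaction energy at B3LYP-D3(BJ)/def2-SVP; which member has the lower, that is the more negative, reaction energy is said only for differences above 1.0 kcal/mol.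

In the gas phase the 4-nitrophenyl member shows a reaction energy of 5.0 kcal/mol, the bromo member one of 7.7 kcal/mol: a difference of 2.7 kcal/mol, and the 4-nitrophenyl member lies lower.

In a conductor-like polarizable continuum model of acetonitrile, 3.1 kcal/mol is computed as the reaction energy of the 4-nitrophenyl member, 5.6 kcal/mol as that of the bromo member; the two differ by 2.5 kcal/mol, with the 4-nitrophenyl member the lower.

The difference, the bromo member's reaction energy less the 4-nitrophenyl member's, is itself a reaction energy: that of a formal exchange, the bromo member's reaction run forwards and the 4-nitrophenyl member's run backwards.

From the gas phase to the conductor-like model of acetonitrile, -1.9 kcal/mol is the shift of the 4-nitrophenyl member's reaction energy and -2.1 kcal/mol that of the bromo member's; the difference reads +2.7 kcal/mol in the gas phase and +2.5 kcal/mol in the conductor-like model of acetonitrile and so changes by 0.2 kcal/mol.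

From 178 reactions of this class 213 pairs were formed and counted: the median sizes are 1.1 kcal/mol for the shift of a reaction energy and 0.1 kcal/mol for the change of a difference; in eight pairs out of ten the change stays at 0.3 kcal/mol or less; of 88 pairs with a lower member in the gas phase, that member is still the lower in the conductor-like model of acetonitrile in 82, the other one in none, and the call is too close in 6; this pair was itself counted.

Given a further pair from this class, no correction is applied: the difference in the gas phase is taken over in the conductor-like model of acetonitrile, and eight times out of ten that misses by 0.3 kcal/mol or less; in 82 of the 88 ranked pairs the lower member stays the same; one reaction energy alone shifts by 1.1 kcal/mol in the median, at least double the 0.1 kcal/mol of a difference; whether the continuum model is right in itself, these counts do not say.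

This pair's own difference changes by 0.2 kcal/mol between the two settings, within the rule's 0.3 kcal/mol; in the gas phase as in the conductor-like model of acetonitrile, the lower reaction energy belongs to the 4-nitrophenyl member.

How often such an estimate holds was counted on some computed cases of the class; for further cases it may hold less often.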